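What has to happen to the bonds in `C[C:4]#[N+:2][CH2-:8].C[C:5]#[C:1]c1cccc(C#N)c1>>C[C:4]1=[N:2][CH2:8][C:5](C)=[C:1]1c1cccc(C#N)c1`, and how high is the barrier for it?

Two bonds have to be made, C4-C1 and C8-C5. As drawn, from left to right, this step is a 1,3-dipolar cycloaddition of a nitrile ylide to an alkyne. Start with the left-hand molecule, the ylide. C4 carries a methyl group and a triple bond to N2, which bears the formal positive charge; N2 is singly bonded to C8, a methylene end with the formal negative charge. The alkyne has a substituent on each of its carbons: C5 carries a methyl group, and C1 carries a phenyl ring with a cyano group meta to that attachment. Now pair the ends. The methylene end C8 meets the methyl-bearing carbon C5, and the ylide's C4 meets the aryl-bearing carbon C1. Nothing is drawn as broken outright: what gives way is one bond of each triple link. C1-C5, triple in the alkyne, is drawn double in the product, and the ylide's triple link is drawn double as well. What is new in the product is a five-membered ring of C4, N2, C8, C5 and C1, free of formal charges; C8 is now a ring methylene, and C1 bears its phenyl ring on a ring double bond.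

Counted from the separated molecules: electronic energies, gas phase, geometries from B3LYP-D3(BJ)/def2-SVP throughout. This step's barrier is 8.7 kcal/mol at M06-2X/def2-TZVP and 8.4 kcal/mol at ωB97M-V/def2-TZVP: it moves by -0.3 kcal/mol. In its class, 143 steps computed alike, the same change comes to -0.4 kcal/mol in the median and to between -0.7 kcal/mol and 0.0 kcal/mol in eight of ten: this step lies inside that span. In the median the class hardly moves, by -0.4 kcal/mol: what matters is the allowance; for a next step computed alike expect the barrier at ωB97M-V/def2-TZVP within 0.4 kcal/mol of its barrier at M06-2X/def2-TZVP plus the class's median: in the class itself that held for eight of ten or more of the steps. This step's own barriers, 8.7 kcal/mol at M06-2X/def2-TZVP and 8.4 kcal/mol at ωB97M-V/def2-TZVP, differ by 0.3 kcal/mol; the class's median added gives a sum of 8.3 kcal/mol, 0.1 kcal/mol away: within the allowance. The 143 steps counted include this step.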